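The reaction `C[c:4]1[c:9](N)[cH:7][nH][cH:5]1>>C[C:4]1=[C:9](N)[CH:7]2N[CH:5]12` starts from a pyrrole that carries a methyl group on C4 and an amino group on the neighbouring ring carbon C9. The bonds that change in this step: a carbon-carbon bond forms, an aromatic carbon-carbon bond becomes a double bond, two aromatic carbon-carbon bonds become single bonds and two aromatic carbon-nitrogen bonds become single bonds; the members of its class, steps that start from one molecule, drawn from two public data sets and recomputed here, share this pattern. Of a structure only the changing bonds, and which of them have an atom in common, decide on membership; 9 non-hydrogen atoms is the largest member's size. The five-membered ring of the reactant runs from C4 to C9, on to C7, through the ring nitrogen to C5, and back to C4. C7 and C5 flank the ring nitrogen, which bears one hydrogen, and each of these two carbon atoms also bears one hydrogen. The new bond C7-C5 forms across the ring and joins these two flanking carbons directly. In the same step, C9-C4 rises to a double bond, while C9-C7 and C4-C5 each drops to a single bond. The product is a bicycle with two new rings that share the new bond: a four-membered carbon ring made up of C4, C9, C7 and C5, and a three-membered ring made up of C7, C5 and the nitrogen. The double bond of the four-membered ring bears the methyl group at C4 and the amino group at C9, and C7 and C5 are now saturated ring-fusion carbons. Geometries from B3LYP-D3(BJ)/def2-SVP; on them electronic energies in the gas phase, barriers from the minimum at the reactant end of the path. This step's barrier is 99.9 kcal/mol at B3LYP-D3(BJ)/def2-SVP and 98.0 kcal/mol at ωB97M-V/def2-TZVP: it moves by -1.9 kcal/mol. That move has a median of -2.7 kcal/mol in its class (60 steps computed alike) and runs from -3.5 kcal/mol to -1.8 kcal/mol in eight of ten: this step lies inside that span. What carries over to a next step computed alike is the barrier at B3LYP-D3(BJ)/def2-SVP plus the class's median, with an allowance of 0.9 kcal/mol, as an estimate of the barrier at ωB97M-V/def2-TZVP: of the steps counted, eight of ten or more bear that out. With nothing added this step's barrier at B3LYP-D3(BJ)/def2-SVP lies 1.9 kcal/mol from the one at ωB97M-V/def2-TZVP; the class's median brings it to 97.2 kcal/mol, which is 0.8 kcal/mol off: within the allowance. This step is one of the 60 steps counted.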